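As drawn, `Clc1ccc([N:6]=[N+:3]=[N-:8])cc1.FC(F)(F)C[C:1]#[CH:2]>>FC(F)(F)C[c:1]1[n:6](-c2ccc(Cl)cc2)[n:3][n:8][cH:2]1` places a chlorophenyl ring on N6, the azide nitrogen at one end of the three-nitrogen chain. The other end, N8, carries no substituent, and N3 stands between them. The aryl ring carries chlorine para to the azide. In the alkyne, C1 carries a methylene group that in turn bears the trifluoromethyl group, and C2 is the terminal carbon with its hydrogen. As drawn, from left to right, this step is a 1,3-dipolar cycloaddition of an azide to an alkyne. Two bonds form: N6-C1 and N8-C2. The substituted nitrogen joins the substituted alkyne carbon, and the unsubstituted nitrogen joins the carbon that bears hydrogen. In the product, C1, C2, N8, N3 and N6 make up a five-membered ring, with the chlorophenyl ring on N6 and the methylene group on C1.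

The saddle point of this step and the minima on both sides were optimised at B3LYP-D3(BJ)/def2-SVP, in the gas phase. Single-point energies at B3LYP/def2-SVP and ωB97X-D/def2-TZVP use those geometries as they stand. Three questions are open. How high is the saddle point above the two separated molecules at the level of the geometry? What barrier do the two other levels give? And what reaction energy belongs to each level?

Unless something else is named, barriers are counted from the separated molecules and given in electronic energy, in the gas phase, at B3LYP-D3(BJ)/def2-SVP. For this azide and this alkyne, the calculation arrives at a 13.5 kcal/mol barrier at B3LYP-D3(BJ)/def2-SVP in the gas phase, in electronic energy, above the separated molecules. One single point yields a 19.9 kcal/mol barrier at B3LYP/def2-SVP//B3LYP-D3(BJ)/def2-SVP in the gas phase, in electronic energy, above the separated molecules. The other single point yields a 21.2 kcal/mol barrier at ωB97X-D/def2-TZVP//B3LYP-D3(BJ)/def2-SVP in the gas phase, in electronic energy, above the separated molecules.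

Now the reaction energies, for the whole step from the two molecules to the ring. The optimised structures carry a -72.0 kcal/mol reaction energy at B3LYP-D3(BJ)/def2-SVP in the gas phase, in electronic energy, between the separate, relaxed molecules of the two sides. The first single point comes to a -64.6 kcal/mol reaction energy at B3LYP/def2-SVP//B3LYP-D3(BJ)/def2-SVP in the gas phase, in electronic energy, between the separate, relaxed molecules of the two sides. The second comes to a -70.4 kcal/mol reaction energy at ωB97X-D/def2-TZVP//B3LYP-D3(BJ)/def2-SVP in the gas phase, in electronic energy, between the separate, relaxed molecules of the two sides.

What remains is the size of each shift at the saddle point, in the same order of levels. At B3LYP-D3(BJ)/def2-SVP, in electronic energy, the D3(BJ) dispersion term lowers the barrier, counted from the separated molecules, by 6.4 kcal/mol. Going from B3LYP-D3(BJ)/def2-SVP to ωB97X-D/def2-TZVP//B3LYP-D3(BJ)/def2-SVP, in electronic energy in the gas phase, raises the barrier, counted from the separated molecules, by 7.7 kcal/mol.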